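The nitrone `[CH2:6]=[N+:9]([O-:8])c1ccccc1` carries a phenyl ring on N9; C6 is a bare methylene end and O8 holds the formal negative charge. Its partner `[CH:5]#[C:7]C(F)F` has a terminal carbon, C5, and an internal carbon, C7, which bears the difluoromethyl group. The reaction as drawn is `c1ccc([N+:9](=[CH2:6])[O-:8])cc1.FC(F)[C:7]#[CH:5]>>FC(F)[C:7]1=[CH:5][O:8][N:9](c2ccccc2)[CH2:6]1`. The ethyl member puts an ethyl group in the place of the ring and leaves everything else as it was: `CC[N+:9](=[CH2:6])[O-:8].FC(F)[C:7]#[CH:5]>>CC[N:9]1[CH2:6][C:7](C(F)F)=[CH:5][O:8]1`.

Where does the change sit? N9 gains no new bond. Its neighbours C6 and O8 do: C6-C7 forms, O8-C5 forms, and a ring of five atoms closes. The varied group stands on the atom between the two reacting ends of the nitrone.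

What should that do to the barrier? The forecaster reasoned that the phenyl ring would conjugate with the nitrone and lower its filled orbital. That should weaken the interaction with the empty orbital of the alkyne. A second effect was expected: the conjugation should steady the starting nitrone and should be lost at the transition state, where N9 would turn pyramidal. The forecaster concluded that the ethyl member would have the lower barrier. The forecaster judged that the gap would stay limited, with the ring on N9 and away from the reacting carbon.

Unless the sentence names something else, read every energy as electronic energy at ωB97M-V/def2-TZVP on geometries from B3LYP-D3(BJ)/def2-SVP in the gas phase and every barrier as measured from the separated molecules. The blind forecast that the ethyl member would have the lower barrier does not hold: the barrier in electronic energy above the separated molecules at ωB97M-V/def2-TZVP//B3LYP-D3(BJ)/def2-SVP in the gas phase for the phenyl member, 6.7 kcal/mol, is lower than that for the ethyl member, 9.1 kcal/mol. Put as a single difference, the barrier in electronic energy above the separated molecules at ωB97M-V/def2-TZVP//B3LYP-D3(BJ)/def2-SVP in the gas phase of the phenyl member lies 2.4 kcal/mol below that of the ethyl member. On the width of that difference, the blind forecast of 2.5 kcal/mol for the gap by which the ethyl member would lie below the other, both barriers taken in electronic energy above the separated molecules at ωB97M-V/def2-TZVP//B3LYP-D3(BJ)/def2-SVP in the gas phase, came out 4.9 kcal/mol too large.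

Now the transition states. The varied group sits on N9, which is bonded to C6, and the bond to ask about next is C6-C7, with O8-C5 beside it. How far has each new bond come? Bond orders are Wiberg bond orders in the IAO basis and charges are IAO charges, at B3LYP-D3(BJ)/def2-SVP. C6-C7 and O8-C5 are about equally far along at the transition state of the phenyl member, and C6-C7 and O8-C5 are about equally far along at the transition state of the ethyl member. And where on the path do the two saddle points stand? The transition state is early in both members.

What of the reacting atoms themselves? Side by side, the two members are about the same in the share of its change in bond order that C6-C7 has made, the share of its change in bond order that O8-C5 has made, the charge on C6, the charge on O8, the charge on C7 and the charge on C5, all at the transition state.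

Where does the step end? The products are `FC(F)[C:7]1=[CH:5][O:8][N:9](c2ccccc2)[CH2:6]1` and `CC[N:9]1[CH2:6][C:7](C(F)F)=[CH:5][O:8]1`, each with a five-membered ring closed through N9, O8, C5, C7 and C6. The reaction energy in electronic energy between the separate, relaxed molecules of the two sides at ωB97M-V/def2-TZVP//B3LYP-D3(BJ)/def2-SVP in the gas phase for the ethyl member, -55.8 kcal/mol, is higher than that for the phenyl member, -58.9 kcal/mol.

One further pair of barriers closes the comparison. The barrier in electronic energy above the separated molecules at B3LYP-D3(BJ)/def2-SVP in the gas phase for the ethyl member, 3.5 kcal/mol, is higher than that for the phenyl member, 1.6 kcal/mol.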